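Drawn as `C[CH2:5][CH2:6][N:2](O)[CH:8]=O>>O[N:2]=[CH2:6].C[CH2:5][CH:8]=O`, the step begins at `C[CH2:5][CH2:6][N:2](O)[CH:8]=O`, whose nitrogen N2 carries three groups: a hydroxyl group, a formyl group through C8, and a propyl chain through C6. Along that chain, C6 and C5 are methylene carbons, and a methyl group sits on C5. C8 bears the carbonyl oxygen and one hydrogen. Sorted by what happens to the bonds, this step stands with steps that start from one molecule, from two public data sets, recomputed at one level, in which likewise a carbon-carbon bond forms, a carbon-carbon bond breaks, a carbon-nitrogen bond breaks and a carbon-nitrogen single bond becomes a double bond. The class takes in which changing bonds share an atom and leaves out all else in a structure; in size the members go up to 10 non-hydrogen atoms.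

The atoms C5, C6, N2 and C8 are linked in that sequence, with C5 and C8 at the two ends of the chain and unbonded in the reactant. Each of the three bonds of this chain changes, and at the saddle point the four reacting atoms form a ring. C6-C5 breaks on one side of the chain's centre, and N2-C8 breaks on the other. Two molecules result. One is formaldehyde oxime, `[CH2:6]=[N:2]O`, in which C6-N2 rises to a double bond and C6 is a methylene end. The other is propanal, `C[CH2:5][CH:8]=O`, in which C5-C8 is the new bond and the carbonyl carbon C8 bears C5 where it bore N2.

One level throughout, B3LYP-D3(BJ)/def2-SVP, gas phase, geometries and harmonic frequencies included; in this class one molecule passes through the saddle point; each barrier is taken from the minimum at the reactant end of the path. To the electronic barrier is added the change in zero-point energy, the energy that a molecule's vibrations keep even at absolute zero. The electronic barrier of this step, 98.4 kcal/mol, becomes 94.8 kcal/mol with zero-point energy: the correction amounts to -3.6 kcal/mol. In the 151 steps counted for this class the median correction is -3.2 kcal/mol, four in five from -4.2 kcal/mol to -2.4 kcal/mol; this step's correction lies inside that range. An estimate for a further step of the class: its electronic barrier with 3.2 kcal/mol taken off, give or take 1.0 kcal/mol; at least four counted steps in five bear that out. Checked on this step itself: 95.2 kcal/mol from the rule, 94.8 kcal/mol from the calculation, a distance of 0.4 kcal/mol, inside the margin.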